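A forecaster working from the structures alone could see the molecules on both sides, the bond that changes and the kind of answer wanted; it could see no computed number. The reaction as drawn is `CN(C)c1ccc([C@H]2NN=C(c3[c:3](O)[cH:4][cH:9]c4c(-c5ccccc5)cc(oc34)=O)C2)cc1.F[C:7](F)F>>CN(c1ccc(cc1)[C@H]1NN=C(C2[C:3](O)[C@H:4]([CH:9]=c3c=2oc(=O)cc3-c2ccccc2)[C:7](F)(F)F)C1)C`. The change drawn is an addition of a small carbon radical to a carbon of a six-membered aromatic ring. In the substrate, C3 bears the hydroxyl group, while C4 and C9 each carry one hydrogen, and these three atoms belong to a six-membered ring fused to the lactone ring. C7, the carbon of the trifluoromethyl radical, carries three fluorine atoms and the unpaired electron. The bond that forms is C4-C7, and C3-C4 and C4-C9 each drop to a single bond. In the product as drawn, C4 bears C7 and one hydrogen, and the unpaired electron is drawn on C3.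

The forecaster reasoned that the trifluoromethyl radical would act as a strong electrophile. It reasoned that the hydroxyl group on C3 would push electron density into C4 and favour charge transfer from ring to radical. The extended conjugation should also stabilise the developing radical. With only hydrogen on C4 and C9, the approach of the radical should carry no extra cost. The forecaster also expected long-range attraction between the large substrate and the radical to pull the saddle point down in energy. The forecaster concluded that these effects should press the barrier down while keeping it positive. The forecaster reasoned that the strong new sigma bond should outweigh what the ring gives up, and that the step should be clearly exothermic. The forecaster inferred that such a step should have an early transition state. The forecaster expected a long C4-C7 distance at that transition state because the step should be early.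

The scale is gas-phase electronic energy, from the separated molecules. OrbMol v2 (a neural network potential) produced both energies and geometries. The step has a reaction energy that comes to -22.2 kcal/mol between the isolated, relaxed molecules of both sides. The addition meets a 2.6 kcal/mol barrier, and the blind guess of 1.5 kcal/mol for the barrier ended up 1.1 kcal/mol too low. The barrier comes from a single initial conformer.

Geometry comes next, beginning with the ring. The optimised structures give C3-C4 at 1.40 Å at the start of the path, a C3-C4 distance of 1.43 Å at the saddle and a C3-C4 distance of 1.50 Å at the path's end. The other ring bond at C4 shows C4-C9 measuring 1.37 Å at the start of the path, a C4-C9 distance of 1.40 Å at the saddle and a C4-C9 distance of 1.49 Å at the path's product end. The new bond shows a C4-C7 length of 1.54 Å at the end of the path and a C4-C7 distance of 2.17 Å in the transition state. The guess of 2.35 Å for C4-C7 came out 0.18 Å too long. The potential imitates ωB97M-V/def2-TZVPD. A correction fitted to DFT on related steps raised the energy of the separated reactants by four tenths of a kcal/mol.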